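Which bonds have to be made and broken in the step `F[C:1]1=[CH:7][CH2:9][CH2:13][CH:10]=[CH:3]1.N#C/[CH:4]=[CH:2]/C#N>>F[c:1]1[cH:7][cH:9][cH:13][cH:10][cH:3]1.N#C[CH2:4][CH2:2]C#N`, and what sits at the reacting atoms? The step drawn here, read from left to right, is a transfer of two hydrogens from a dihydroarene to an alkene, drawn as one step. H9-C4 and H13-C2 are the two new bonds on the product side, and H9-C9 and C13-H13 are the two bonds that are gone. H9 passes from C9 to C4, and H13 passes from C13 to C2. The ring molecule on the left is a fluorinated cyclohexadiene: fluorine sits on C1, the ring double bonds are C1-C7 and C10-C3, and C3-C1 joins them. C9 and C13 are neighbouring methylene carbons of that ring, each with two hydrogens as drawn. The partner on the left is fumaronitrile, a trans alkene with the double bond C4-C2, and each of C4 and C2 bears one cyano group and one hydrogen. The ring molecule on the right is fluorobenzene, in which C9 and C13 each bear one hydrogen. C9-C13, C9-C7, C13-C10 and C3-C1 gain double-bond character, and C1-C7 and C10-C3 become bonds of the benzene ring. The other product is succinonitrile, in which C4-C2 drops to a single bond and C4 and C2 are methylene carbons, each bearing its cyano group. Each reaction energy is taken between the separate, relaxed molecules of the two sides; the two levels differ in how the energy is computed, not in the structures: the geometries are those of B3LYP-D3(BJ)/def2-SVP; the comparison is of electronic energies in the gas phase. This step's reaction energy is -39.9 kcal/mol at M06-2X/def2-TZVP and -39.4 kcal/mol at ωB97M-V/def2-TZVP; that is a shift of +0.5 kcal/mol. Among the 42 steps counted for this class, the shift has a median of +0.6 kcal/mol, eight of ten from +0.4 kcal/mol to +0.8 kcal/mol; among those counted, this step lies inside that span. As to a further step of the class, add 0.6 kcal/mol to the value at M06-2X/def2-TZVP, and the result estimates that step's reaction energy at ωB97M-V/def2-TZVP, usually to within 0.2 kcal/mol (how far that span reaches from its median); that margin is on the change of level alone. Worked on this step, -39.9 kcal/mol plus 0.6 kcal/mol makes -39.3 kcal/mol; the value computed at ωB97M-V/def2-TZVP is -39.4 kcal/mol, a gap of 0.1 kcal/mol, inside the margin.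

How often such an estimate holds was counted on some computed cases of the class; for further cases it may hold less often.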